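`CC(C)C[C:7]1=[C:4](Cl)[CH2:3][N:9]=[N:1][CH2:5]1>>CC(C)C[C:7]([C:4](Cl)=[CH2:3])=[CH2:5].[N:9]#[N:1]`

`C[Si](C)(C)[C:7]1=[C:4](Cl)[CH2:3][N:9]=[N:1][CH2:5]1>>C[Si](C)(C)[C:7]([C:4](Cl)=[CH2:3])=[CH2:5].[N:9]#[N:1]`

One class holds both reactions shown: taken from left to right as drawn, either one is a retro-Diels-Alder loss of dinitrogen from a 3,6-dihydropyridazine to a diene.

The isobutyl member and the trimethylsilyl member each have one molecule on the left-hand side: a six-membered ring of C3, C4, C7, C5, N1 and N9, with a chlorine atom on C4. The right-hand side of each holds two molecules, an open-chain diene and dinitrogen. Two bonds are gone there, C3-N9 and C5-N1, so the ring is open and neither nitrogen atom is bonded to carbon. C4-C7, a double bond on the left-hand side, drops to a single bond. C3-C4 rises to a double bond, and so does C7-C5, which makes C3 and C5 the two methylene ends of the diene. N1-N9, drawn double on the left-hand side, is a triple bond on the right-hand side. One group is changed from one member to the other: an isobutyl group in the isobutyl member, a trimethylsilyl group in the trimethylsilyl member. It sits on C7 on both sides. C7 is itself an atom whose bonds change, and it stands next to C5, one of the two carbon atoms whose bond to nitrogen breaks. C3, the other one, is two bonds from C7, through C4.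

In the solvent model no structure is relaxed again: reactants and products stand as optimised in the gas phase; two reaction energies within 1.0 kcal/mol of each other are too close to call; otherwise the more negative one is named as the lower; a reaction energy is, for both members, the difference between the separate, relaxed molecules of the two sides, left-hand side subtracted from right-hand side; the four reaction energies are electronic energies, computed at B3LYP-D3(BJ)/def2-SVP.

For the reaction energy in the gas phase the calculation returns -28.6 kcal/mol for the isobutyl member and -27.6 kcal/mol for the trimethylsilyl member: a difference of 1.0 kcal/mol, too close to call.

In a conductor-like polarizable continuum model of toluene the reaction energy of the isobutyl member is -26.8 kcal/mol and that of the trimethylsilyl member -25.7 kcal/mol: a difference of 1.1 kcal/mol, and the isobutyl member lies lower.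

The trimethylsilyl member's reaction energy less the isobutyl member's equals the energy of an exchange on paper, in which the trimethylsilyl member's reaction runs forwards and the isobutyl member's backwards.

Putting the conductor-like model of toluene in place of the gas phase shifts the isobutyl member's reaction energy by +1.8 kcal/mol and the trimethylsilyl member's by +1.9 kcal/mol; the difference reads +1.0 kcal/mol in the gas phase and +1.1 kcal/mol in the conductor-like model of toluene and so changes by 0.1 kcal/mol.

The count for this class covers 315 pairs built from 253 reactions: by size, reaction energies shift by 1.7 kcal/mol in the median and differences change by 0.2 kcal/mol; eight in ten differences change by no more than 0.4 kcal/mol; 240 pairs can be ranked in the gas phase, and in the conductor-like model of toluene the ranking is unchanged in 233, reversed in none and lost, as too close, in 7; this pair is one of the pairs counted for the class.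

For a pair of the class that was not counted, carry the difference in the gas phase over unchanged; eight times out of ten the difference in the conductor-like model of toluene lies within 0.4 kcal/mol of that; in 233 of the 240 ranked pairs the lower member stays the same; single reaction energies are shifted at least twice as much, 1.7 kcal/mol against 0.2 kcal/mol in the median; whether the continuum model is right in itself, these counts do not say.

For this pair the rule is off by 0.1 kcal/mol, a miss within the 0.4 kcal/mol that covers eight pairs in ten; in the gas phase no lower member can be named, while in the conductor-like model of toluene the isobutyl member lies lower.

How often such an estimate holds was counted on some computed cases of the class; for further cases it may hold less often.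

For steps of this kind the more reliable ωB97M-V/def2-TZVP puts the gas-phase reaction energy about 5 kcal/mol lower than B3LYP-D3(BJ)/def2-SVP does.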